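Here is the drawing: `CCC(=O)c1c(-c2ccc(S(N)(=O)=O)cc2)[c:4]([CH3:3])[c:9](-[c:6]2[cH:1]cc(Cl)c[c:2]2[Cl:8])[s:7]1`. I start at the tail of the propanoyl chain and follow it to its carbonyl carbon, which sits on the thiophene carbon beside S7. The next ring carbon holds a benzene ring with a sulfonamide group at its far end. Then comes C4, then C9, which is bonded to S7 and closes the thiophene. From C9, the bond C6-C9 leads out to a benzene ring with one chlorine on the carbon opposite C6. Geometries and energies were computed with a neural network potential, OrbMol v2. The moving part is C6-C9, and the propanoyl chain and sulfonamide arm just ride along. The motion is the passage of two joined aromatic rings through a common plane. Next to the axis, C4 bears a methyl group, S7 is bare, C2 bears a chlorine and C1 bears a hydrogen.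

The drawing leaves several things open. How far apart do the ring planes sit at the outset and at the finish, and do they really meet in one plane on the way over? How near does the chlorine come to the sulfur, and how near does the hydrogen come to the methyl hydrogens? Does the axis bond stretch, and does the angle at C6 open up? What does the passage cost, and do start and end differ in energy?

Now for the walk itself. In the flat form C2 lines up with S7, and C1 with C4. The angle between the two ring planes moves from about 65° through 0° at the top to about 80°. The dihedral angle C2-C6-C9-C4 measures 180° at the top. Where C2 passes S7, the nearest approach is Cl8···S7 at 2.93 Å. Where C1 passes C4, H1···H3 closes to 1.97 Å at the top. The potential was fitted to ωB97M-V/def2-TZVPD. C6-C9 runs from 1.48 Å at the outset to 1.49 Å at the top and to 1.48 Å at the finish. The angle C2-C6-C9 is 122° at the outset, 126° at the top and 122° at the finish. Numbers mean gas-phase electronic energy, counted from the starting minimum. The passage costs an 8.8 kcal/mol barrier. The path was followed from one initial conformer. The end minus the start comes to 0.6 kcal/mol, and the two count as level. A second flat form, C2 beside C4, was left out.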